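`COc1cc[n:3]cc1.COC(=O)[CH2:4][Br:2]`

Start with what sits around the two reacting atoms as drawn. N3 is the ring nitrogen of `COc1cc[n:3]cc1`, a six-membered ring with a methoxy group on the carbon opposite N3 and plain ring carbons on either side of it. C4 in `COC(=O)[CH2:4][Br:2]` is a methylene carbon with Br2 on one side and the ester group on the other. The reaction as drawn is `COc1cc[n:3]cc1.COC(=O)[CH2:4][Br:2]>>COC(=O)[CH2:4][n+:3]1ccc(OC)cc1.[Br-:2]`. N3-C4 forms and C4-Br2 breaks in this step, so two neutral molecules go in and a cation and a bromide anion come out. As drawn, from left to right, this step is a Menshutkin-type alkylation of an azine at nitrogen by an alkyl halide.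

From the structures alone, a forecaster had a fair amount to go on. The forecaster reasoned that the methoxy group would make N3 a somewhat better nucleophile than the nitrogen of plain pyridine. It expected the ester group next to C4 to lower the barrier compared with a simple primary alkyl bromide. It reasoned that bromide should be a good leaving group. It assumed that nothing around N3 or C4 would get in the way of the attack. The forecaster expected the polar medium to stabilise the ions enough to make the step downhill overall. It reasoned that this gain would be held back, since a cation and a free anion would still be made from two neutral molecules.

The height of the saddle point is the first question, and it can be quoted in several ways. Barriers are counted from the separated molecules; the geometries were optimised in that medium too; unless something else is named they are given in electronic energy, in a conductor-like polarizable continuum model of acetonitrile, at ωB97M-V/def2-TZVP//B3LYP-D3(BJ)/ma-def2-SVP (with p functions on hydrogen). For this saddle point the calculation finds a barrier of 12.3 kcal/mol in electronic energy above the separated molecules at ωB97M-V/def2-TZVP//B3LYP-D3(BJ)/ma-def2-SVP (with p functions on hydrogen) in a conductor-like polarizable continuum model of acetonitrile. The blind forecast of 18.0 kcal/mol for the barrier in electronic energy above the separated molecules at ωB97M-V/def2-TZVP//B3LYP-D3(BJ)/ma-def2-SVP (with p functions on hydrogen) in a conductor-like polarizable continuum model of acetonitrile was 5.7 kcal/mol too high.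

Now the kinds of energy, one at a time. With zero-point energy included, the step has a barrier of 13.0 kcal/mol in electronic energy with zero-point energy above the separated molecules at ωB97M-V/def2-TZVP//B3LYP-D3(BJ)/ma-def2-SVP (with p functions on hydrogen) in a conductor-like polarizable continuum model of acetonitrile. For enthalpy the calculation has a barrier of 13.2 kcal/mol in enthalpy above the separated molecules at ωB97M-V/def2-TZVP//B3LYP-D3(BJ)/ma-def2-SVP (with p functions on hydrogen) in a conductor-like polarizable continuum model of acetonitrile. The free energy of activation is the free-energy difference between the saddle point and the starting molecules, the quantity a chemist relates to the rate of a step. The step here carries a barrier of 24.6 kcal/mol in free energy (harmonic, 1 atm) above the separated molecules at ωB97M-V/def2-TZVP//B3LYP-D3(BJ)/ma-def2-SVP (with p functions on hydrogen) in a conductor-like polarizable continuum model of acetonitrile. Handling the low modes differently brings a barrier of 26.0 kcal/mol in free energy (low modes after Grimme, 1 atm) above the separated molecules at ωB97M-V/def2-TZVP//B3LYP-D3(BJ)/ma-def2-SVP (with p functions on hydrogen) in a conductor-like polarizable continuum model of acetonitrile. The standard state is the remaining choice. Changing it gives a barrier of 22.7 kcal/mol in free energy (harmonic, 1 M) above the separated molecules at ωB97M-V/def2-TZVP//B3LYP-D3(BJ)/ma-def2-SVP (with p functions on hydrogen) in a conductor-like polarizable continuum model of acetonitrile. The same change with the other low-mode treatment gives a barrier of 24.1 kcal/mol in free energy (low modes after Grimme, 1 M) above the separated molecules at ωB97M-V/def2-TZVP//B3LYP-D3(BJ)/ma-def2-SVP (with p functions on hydrogen) in a conductor-like polarizable continuum model of acetonitrile.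

The geometries can also stay put while the method changes. The barrier in electronic energy above the separated molecules in a conductor-like polarizable continuum model of acetonitrile, always with the saddle point and the minima on both sides as optimised at B3LYP-D3(BJ)/ma-def2-SVP (with p functions on hydrogen), comes to 5.6 kcal/mol at B3LYP-D3(BJ)/ma-def2-SVP (with p functions on hydrogen), 6.4 kcal/mol at B3LYP-D3(BJ)/def2-TZVP, 12.4 kcal/mol at M06-2X/def2-TZVP, 13.0 kcal/mol at ωB97X-D/def2-TZVP and 12.3 kcal/mol at ωB97M-V/def2-TZVP.

That leaves where the step leads. The two sides differ by a reaction energy of -21.0 kcal/mol in electronic energy between the separate, relaxed molecules of the two sides at ωB97M-V/def2-TZVP//B3LYP-D3(BJ)/ma-def2-SVP (with p functions on hydrogen) in a conductor-like polarizable continuum model of acetonitrile. The blind forecast of -10.0 kcal/mol for the reaction energy in electronic energy between the separate, relaxed molecules of the two sides at ωB97M-V/def2-TZVP//B3LYP-D3(BJ)/ma-def2-SVP (with p functions on hydrogen) in a conductor-like polarizable continuum model of acetonitrile was 11.0 kcal/mol too high. The path has a reaction energy of -23.5 kcal/mol in electronic energy between the minima at the two ends of the path at ωB97M-V/def2-TZVP//B3LYP-D3(BJ)/ma-def2-SVP (with p functions on hydrogen) in a conductor-like polarizable continuum model of acetonitrile. It also shows a reaction energy of -27.6 kcal/mol in electronic energy between the minima at the two ends of the path at B3LYP-D3(BJ)/ma-def2-SVP (with p functions on hydrogen) in a conductor-like polarizable continuum model of acetonitrile.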